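`COC(=O)[C:3](/[CH:1]=[CH:2]/C(=O)N(C)C)=[N+:4]=[N-:5]`

Which bonds among C1, C2, C3, N4 and N5 have to be made and broken in `COC(=O)[C:3](/[CH:1]=[CH:2]/C(=O)N(C)C)=[N+:4]=[N-:5]>>COC(=O)[C:3]1=[CH:1][C@H:2](C(=O)N(C)C)[N:5]=[N:4]1`?

As drawn, from left to right, this step is a 1,5-electrocyclisation of a vinyldiazo compound to a 3H-pyrazole.

The bond to be made is C2-N5. No bond drawn between the labelled atoms breaks outright. C2-C1 drops to a single bond and C1-C3 rises to a double bond, while the carbon-nitrogen bond at C3 is double on the left and single on the right.

What is the molecule on the left? It is an open chain with C3 as its diazo carbon, bonded to N4, to C1 and to the methyl ester group. N4 bears the formal positive charge and the terminal N5 the formal negative charge. C1 and C2 each carry one hydrogen, their double bond is drawn E, and C2 also carries the dimethylamide group.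

What is the molecule on the right? It is a neutral ring of five atoms: C3, C1, C2, N5 and N4. It carries no formal charges, and its two double bonds are C1-C3 and the one between the nitrogens.

What sits at C2 in the product? This carbon is a stereocentre, drawn with one configuration, and it bears a hydrogen, the dimethylamide group, C1 and N5.

A reaction energy is the difference between the reactant and the product, each at its lowest located minimum; one set of geometries, optimised at B3LYP-D3(BJ)/def2-SVP, serves both levels; the comparison is of electronic energies in the gas phase. From M06-2X/def2-TZVP to ωB97M-V/def2-TZVP this step's reaction energy goes from 2.3 kcal/mol to -2.2 kcal/mol, a shift of -4.5 kcal/mol; the reaction energy's sign turns between the two levels. Within the class, over 97 counted steps, the median shift is -3.8 kcal/mol and eight of ten fall between -4.5 kcal/mol and -3.5 kcal/mol; among those counted, this step lies at the lower end of that span. For a further step in this class, take 3.8 kcal/mol off its reaction energy at M06-2X/def2-TZVP to estimate the one at ωB97M-V/def2-TZVP, allowing 0.7 kcal/mol (how far the span above reaches from its median); such a margin covers the move from one level to the other and says nothing of the error left at the second. On this step: 2.3 kcal/mol less 3.8 kcal/mol gives -1.5 kcal/mol; the value computed at ωB97M-V/def2-TZVP is -2.2 kcal/mol; the difference, 0.7 kcal/mol, is inside the margin.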